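Which bonds have to be made and broken to get across `FC(F)(F)O[C:9](/[CH:7]=[CH:5]/CCC[CH:4]=[CH2:6])=[CH2:3]>>FC(F)(F)O[C:9]1=[CH:7][C@H:5]2CCC[C@@H:4]2[CH2:6][CH2:3]1`?

Two bonds have to be made, C5-C4 and C3-C6, and the drawing shows no bond broken outright.

As drawn, from left to right, this step is an intramolecular Diels-Alder reaction.

Start with the left side. The reactant is an open chain with three carbon-carbon double bonds. Two of them, C9-C3 and C5-C7, are conjugated through C7-C9, drawn here as a single bond. The third, C4-C6, stands at the other end of the chain, and three methylene groups link C4 to C5. C9 carries a trifluoromethoxy group through its oxygen, C3 and C6 are methylene ends, and C7, C5 and C4 each carry one hydrogen.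

The right side is a bicycle: a six-membered ring fused to a five-membered ring. C5-C4 is the bond the two rings share. The three methylene groups of the chain lie in one ring, and C3-C6 closes the other, which runs C9, C7, C5, C4, C6, C3. C5-C7, C9-C3 and C4-C6 each drop to a single bond, and C7-C9 rises to a double bond, with the trifluoromethoxy group at its C9 end. C5 and C4 are drawn as stereocentres, each with its one hydrogen.

Reaction energies are differences between the reactant and the product, each at its lowest located minimum; both levels are run on one set of geometries, from B3LYP-D3(BJ)/def2-SVP; all energies are electronic energies in the gas phase.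

This step's reaction energy is -33.7 kcal/mol at B3LYP-D3(BJ)/def2-SVP and -27.5 kcal/mol at B3LYP-D3(BJ)/def2-TZVP: the reaction energy shifts by +6.2 kcal/mol.

Within the class, over 360 counted steps, the shift has its median at +6.1 kcal/mol; +5.0 kcal/mol to +7.9 kcal/mol holds eight of ten; among those counted, this step lies inside that span.

On a further step of the class, the estimate of the reaction energy at B3LYP-D3(BJ)/def2-TZVP is the value at B3LYP-D3(BJ)/def2-SVP plus 6.1 kcal/mol, usually to within 1.8 kcal/mol, as far as that span reaches from the median; that margin is on the change of level alone.

Applied to this step, the rule turns -33.7 kcal/mol into -27.6 kcal/mol (plus 6.1 kcal/mol); at B3LYP-D3(BJ)/def2-TZVP the calculation gives -27.5 kcal/mol; the difference, 0.1 kcal/mol, is inside the margin.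

How often such an estimate holds was counted on some computed cases of the class; for further cases it may hold less often.

This step's reaction energy is better taken from ωB97M-V/def2-TZVP, which on the same geometries gives -36.6 kcal/mol.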